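In `c1(CNC(c2c(=O)n3c(cccc3)[n:1]c2)=O)c(cc(F)cc1)F.[CH3:8][Br:6]>>Fc1c(ccc(c1)F)CNC(c1c(=O)n2c([n+:1]([CH3:8])c1)cccc2)=O.[Br-:6]` two bonds are at stake: N1-C8 forms and C8-Br6 breaks. The change drawn is a substitution of halide by a pyridine-type ring nitrogen. In the product N1 carries a formal positive charge and Br6 stands alone as bromide. A saddle point lies between these two sides, and a sceptic asks what a number for its height is worth. What kind of energy is being quoted? From which zero is it counted? Does the figure stay put when either of these changes?

The convention has to be fixed before any figure: the scale is gas-phase electronic energy, from the separate molecules, unless noted. The neural network potential OrbMol v2 gave energies and geometries. The saddle point of this step has a barrier of 31.0 kcal/mol above the separate molecules, in electronic energy. The path began from one starting conformer.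

Is bare electronic energy the right kind to quote? After Grimme, each vibration's entropy lies between that of a harmonic oscillator and that of a free rotor, closer to the rotor the softer the vibration, while zero-point energy and enthalpy stay harmonic. The same saddle point then shows a barrier of 43.5 kcal/mol above the isolated molecules, in free energy (1 atm, 298 K, Grimme's treatment of low modes). Free energy instead of electronic energy raises the barrier from the separate molecules by 12.5 kcal/mol.

That leaves the zero. Can the count begin somewhere other than the separate molecules? The two partners can also lie side by side as one unit on the reactant side of the saddle point, and that minimum is a zero of its own. Returning to electronic energy, the saddle point has a barrier of 33.2 kcal/mol above the partners' complex, in electronic energy. The electronic barrier is 2.2 kcal/mol higher from the partners' complex than from the isolated molecules. And the free energy on this second zero? The saddle point shows a barrier of 36.2 kcal/mol above the two partners' complex, in free energy. The potential approximates ωB97M-V with def2-TZVPD.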